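`FC(F)(F)Oc1cn[c:8]([N:1]=[N+:3]=[N-:5])[n:2]c1>>FC(F)(F)Oc1cn[c:8]2[n:1][n:3][n:5][n:2]2c1`

`c1ccc(-c2cn[c:8]([N:1]=[N+:3]=[N-:5])[n:2]c2)cc1>>c1ccc(-c2cn[c:8]3[n:1][n:3][n:5][n:2]3c2)cc1`

The two reactions shown share their class: either one, taken from left to right as drawn, is an azide-tetrazole ring closure.

The single change between the two structures is the group on one carbon of the six-membered ring: the trifluoromethoxy member carries a trifluoromethoxy group there, joined through its oxygen, and the phenyl member carries a phenyl group, joined through one of its ring carbons. The left-hand side of either reaction is a pyrimidine with an azido group on C8, the ring carbon between N2 and the other ring nitrogen. The azido chain consists of N1, N3 and N5: N1 is bonded to C8, N3 bears a positive formal charge, and the terminal atom N5 bears a negative one. The right-hand side of either reaction is a bicycle, a five-membered ring fused to a six-membered ring. The new bond is N2-N5, which closes the tetrazole ring of C8, N1, N3, N5 and N2; C8 and N2 are the two atoms shared by the rings. No bond of the left-hand side is gone, and the right-hand side has no formal charges on N3 and N5. C8-N1 gains double-bond character. On both sides of both reactions, the changed group stands on the ring carbon across the ring from C8, and one unsubstituted ring carbon separates that carbon from N2. The group is thus neither on an atom whose bonds change nor next to one.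

Lower means more negative or less positive, and a lower member is named only where the two differ by more than 1.0 kcal/mol; the structures of reactants and products were optimised once, at B3LYP-D3(BJ)/def2-SVP, and both levels use them; the reaction energies compared are electronic ones, for the gas phase; either member's reaction energy is a difference between the reactant and the product, each at its lowest located minimum: right-hand side less left-hand side.

The trifluoromethoxy member's reaction energy at B3LYP/def2-SVP amounts to 9.0 kcal/mol, the phenyl member's to 6.9 kcal/mol; the phenyl member's reaction energy is the lower of the two, by 2.1 kcal/mol.

Taken at B3LYP-D3(BJ)/def2-SVP, the reaction energy is 8.2 kcal/mol in the trifluoromethoxy member's case and 6.1 kcal/mol in the phenyl member's; the two differ by 2.1 kcal/mol, with the phenyl member the lower.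

The difference, the phenyl member's reaction energy less the trifluoromethoxy member's, is what a formal exchange would cost or give: the phenyl member's reaction forwards together with the trifluoromethoxy member's backwards.

Putting B3LYP-D3(BJ)/def2-SVP in place of B3LYP/def2-SVP shifts the trifluoromethoxy member's reaction energy by -0.8 kcal/mol and the phenyl member's by -0.8 kcal/mol; the difference is -2.1 kcal/mol both times: unchanged to the tenth.

The count for this class covers 447 pairs built from 391 reactions: the median sizes are 0.7 kcal/mol for the shift of a reaction energy and 0.1 kcal/mol for the change of a difference; in eight pairs out of ten the change stays at 0.1 kcal/mol or less; ranking is possible at B3LYP/def2-SVP for 166 pairs: at B3LYP-D3(BJ)/def2-SVP the ranking comes out the same in 159, opposite in none, too close to call in 7; the pairs counted for the class include this pair.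

For a pair of the class that was not counted, the difference at B3LYP-D3(BJ)/def2-SVP can be put equal to the one at B3LYP/def2-SVP, a rule that is off by 0.1 kcal/mol or less eight times out of ten; of the 166 ranked pairs the ranking survives in 159; for a single reaction energy the median shift is 0.7 kcal/mol: at least twice a difference's 0.1 kcal/mol; the counts compare one setting with the other and give no verdict on either level.

In this pair the difference is the same to the tenth at both settings, within the rule's 0.1 kcal/mol; at B3LYP/def2-SVP as at B3LYP-D3(BJ)/def2-SVP, the lower reaction energy belongs to the phenyl member.

How often such an estimate holds was counted on some computed cases of the class; for further cases it may hold less often.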